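`CC(=O)[C:8]#[N+:3][O-:9].COC(=O)[C:6]#[C:4]C(F)(F)F`

Two bonds have to be made: C8-C6 forms and O9-C4 forms. None is broken outright. The nitrile oxide `CC(=O)[C:8]#[N+:3][O-:9]` carries an acetyl group on C8, which is drawn triply bonded to the positively charged N3, and N3 in turn holds the negatively charged O9. The alkyne `COC(=O)[C:6]#[C:4]C(F)(F)F` has the methyl ester group on C6 and the trifluoromethyl group on C4. In the product `COC(=O)[c:6]1[c:8](C(C)=O)[n:3][o:9][c:4]1C(F)(F)F` the atoms C8, N3, O9, C4 and C6 make up a ring of five members, in which the acetyl group and the ester group stand on neighbouring carbon atoms and the trifluoromethyl group stands on the carbon atom next to the ring oxygen. Both formal charges of the nitrile oxide are gone in the product as drawn. The multiple bonds C8-N3 and C6-C4 are part of the ring and are drawn there with delocalised bonding.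

The structures leave several things open. Where on the way from the two partners to the ring does the energy reach its top? How high is that top? How far have the two new bonds come there, and does the path show one stage or several? Do the carbon-carbon bond and the carbon-oxygen bond differ in how far they have come at the top?

Two conventions are needed for following the path. On the bonding side, bond orders are Wiberg bond orders in the IAO basis. On the energy side, energies are given in electronic energy at B3LYP-D3(BJ)/def2-SVP in the gas phase, unless something else is named, and a barrier is counted from the complex of the two partners.

The place to begin is the reactant end of the path, where the distances of the two contacts between the partners and the energy are of interest. In the calculation, 4% into the stretch of the path in which the bonds change, the electronic energy at B3LYP-D3(BJ)/def2-SVP in the gas phase stands at 11.0 kcal/mol above the complex of the two partners; C8-C6 is 2.54 Å long (bond order 0.07), O9-C4 is 2.50 Å long (0.07).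

The next thing to locate is the saddle point itself. The reacting atoms form a ring of five atoms there, and the transition state lies at 26% of the stretch of the path in which the bonds change. As to its character, judged by how far the bond changes have come, the transition state is early. The comparison of the two new bonds at this place has a computed answer: C8-C6 and O9-C4 are about equally far along at the transition state. The height of the climb comes out as a barrier of 14.2 kcal/mol in electronic energy above the complex of the two partners at B3LYP-D3(BJ)/def2-SVP in the gas phase. A single-point energy on the same geometry yields a barrier of 15.5 kcal/mol in electronic energy above the complex of the two partners at ωB97M-V/def2-TZVP//B3LYP-D3(BJ)/def2-SVP in the gas phase.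

Beyond the top, the question is where each new bond passes the midpoint of its change. For the carbon-carbon bond, C8-C6 reaches half of its change at 49% of the stretch of the path in which the bonds change. For the carbon-oxygen bond, O9-C4 reaches half of its change at 59% of that stretch. On the number of stages, along the path the bonds change in one stage.

What remains is the product side of the path, where the lengths and bond orders of the two ring-closing bonds can be set against the energy of the system. The optimised path shows that 76% into the stretch of the path in which the bonds change, the electronic energy at B3LYP-D3(BJ)/def2-SVP in the gas phase stands at 25.3 kcal/mol below the complex of the two partners; C8-C6 is 1.61 Å long (bond order 0.98), O9-C4 is 1.78 Å long (0.77).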